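Which bonds have to be made and broken in `C/[CH:3]=[CH:4]/[CH:5]=[CH:1]/CO.N#C[C:2]#[CH:9]>>C[C@@H:3]1[CH:4]=[CH:5][C@H:1](CO)[CH:9]=[C:2]1C#N`, and between which labelled atoms? The step drawn here, read from left to right, is a Diels-Alder reaction with an alkyne as the dienophile. Look at the product side and you find two new bonds: C3-C2 forms, and C1-C9 forms. Which bonds are gone? None: every pair of atoms joined on the left is still joined on the right. What are you looking at on the left? One molecule is an open-chain alcohol with two double bonds, C3-C4 and C5-C1, linked through the single bond C4-C5. The other is a terminal alkyne with its triple bond at C2-C9. What sits at the reacting atoms? C3 carries a methyl group and a hydrogen, C1 a hydroxymethyl group and a hydrogen, C2 the cyano group, and C9 a hydrogen. And on the right? You have one molecule, a ring of six carbons, in the order C3, C4, C5, C1, C9, C2. In that ring C3-C4 drops to a single bond, C5-C1 drops to a single bond, and C4-C5 rises to a double bond. C2-C9, triple on the left, is a double bond on the right. C3 and C1 are stereocentres in the product as drawn.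

Each reaction energy is taken between the separate, relaxed molecules of the two sides; all energies are electronic energies in the gas phase; the geometries come from B3LYP-D3(BJ)/def2-SVP and stay the same at both levels. This step's reaction energy is -65.9 kcal/mol at B3LYP-D3(BJ)/def2-SVP and -59.3 kcal/mol at B3LYP-D3(BJ)/def2-TZVP: the reaction energy shifts by +6.6 kcal/mol. For this class (121 counted steps), shifts run from +4.9 kcal/mol to +8.3 kcal/mol in eight cases of ten, with a median of +5.7 kcal/mol; this step is among those counted and lies inside that span. With a further step of this class in hand, the estimate of the reaction energy at B3LYP-D3(BJ)/def2-TZVP is the value at B3LYP-D3(BJ)/def2-SVP plus 5.7 kcal/mol, give or take 2.6 kcal/mol (how far that span reaches from its median); such a margin covers the move from one level to the other and says nothing of the error left at the second. For this step the rule yields -65.9 kcal/mol plus 5.7 kcal/mol, that is -60.2 kcal/mol; the calculation at B3LYP-D3(BJ)/def2-TZVP has -59.3 kcal/mol, a gap of 0.9 kcal/mol, inside the margin.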